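In `[N-:2]=[N+:8]=[O:5].CNC(=O)[CH:3]=[CH2:4]>>CNC(=O)[C@@H:3]1[N:2]=[N:8][O:5][CH2:4]1` two bonds have to be made, O5-C4 and N2-C3, while the double bonds O5-N8 and C4-C3 each drop to a single bond. As drawn, from left to right, this step is a 1,3-dipolar cycloaddition of nitrous oxide to an alkene. Nitrous oxide is a chain of three atoms: N2 at one end carries the negative formal charge, N8 in the middle carries the positive one, and O5 at the other end is double-bonded to N8. The other molecule is an alkene with a methylamide group: C4 is its methylene end, and C3 bears one hydrogen and the carbonyl carbon of the amide, whose nitrogen carries a methyl group. The new ring has five members, C3, N2, N8, O5 and C4, and both formal charges are gone. C3 now bears N2 and is a stereocentre as drawn, and C4 bears O5. Electronic energies in the gas phase, barriers from the separated molecules; both levels on geometries from B3LYP-D3(BJ)/def2-SVP. At B3LYP-D3(BJ)/def2-SVP this step's barrier is 22.3 kcal/mol, at ωB97M-V/def2-TZVP 27.2 kcal/mol: a move by +4.9 kcal/mol. In its class the 284 steps computed alike have a median move of +5.4 kcal/mol; eight of ten moves range from +4.5 kcal/mol to +6.1 kcal/mol: this step lies inside that span. The class's median added to the barrier at B3LYP-D3(BJ)/def2-SVP estimates the barrier at ωB97M-V/def2-TZVP for a next step computed alike, 0.9 kcal/mol being the allowance: eight of ten or more of the counted steps lay inside. Before anything is added, this step's two barriers stand 4.9 kcal/mol apart; after the median is added the sum, 27.7 kcal/mol, stands 0.5 kcal/mol away, within the allowance. This step is one of the 284 steps counted.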